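`c1ccc([C:6]#[N+:8][S-:2])cc1.CCO[C:4]#[CH:3]`

Start with what sits on the reacting atoms. In the first molecule C6 carries a phenyl ring and is joined to N8, which bears S2; in the second, C4 carries an ethoxy group and C3 carries a hydrogen. Here is the step as drawn: `c1ccc([C:6]#[N+:8][S-:2])cc1.CCO[C:4]#[CH:3]>>CCO[c:4]1[s:2][n:8][c:6](-c2ccccc2)[cH:3]1`. The step drawn here, read from left to right, is a 1,3-dipolar cycloaddition of a nitrile sulfide to an alkyne. Which bonds must form? C6-C3 forms and S2-C4 forms.

What would you forecast from these structures? For the barrier, the forecaster reasoned that the ethoxy group would help by narrowing the frontier orbital gap. It pictured an electron-rich alkyne well matched in polarity to a reactive dipole. The distortion of the linear dipole should still cost something in electronic energy. The forecaster reasoned that the nitrile sulfide was a fragile, high-energy dipole with a weak nitrogen-sulfur linkage. It reasoned that the cycloaddition would turn two pi bonds into two sigma bonds, and that the aromatic product ring would push the same way.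

One convention comes in here: unless something else is named, an energy here is an electronic energy at ωB97M-V/def2-TZVP on geometries from B3LYP-D3(BJ)/def2-SVP in the gas phase and a barrier is counted from the separated molecules. How high is the climb? The calculation finds a barrier that comes to 11.4 kcal/mol in electronic energy above the separated molecules at ωB97M-V/def2-TZVP//B3LYP-D3(BJ)/def2-SVP in the gas phase. The blind forecast of 11.0 kcal/mol for the barrier in electronic energy above the separated molecules at ωB97M-V/def2-TZVP//B3LYP-D3(BJ)/def2-SVP in the gas phase proved 0.4 kcal/mol too low, which counts as a hit.

Now walk through the kinds of energy. With zero-point energy in the count, you arrive at a barrier that comes to 11.7 kcal/mol in electronic energy with zero-point energy above the separated molecules at ωB97M-V/def2-TZVP//B3LYP-D3(BJ)/def2-SVP in the gas phase. Enthalpy gives a barrier that comes to 11.6 kcal/mol in enthalpy above the separated molecules at ωB97M-V/def2-TZVP//B3LYP-D3(BJ)/def2-SVP in the gas phase. Free energy is the next stop, and there you meet a barrier that comes to 22.9 kcal/mol in free energy (harmonic, 1 atm) above the separated molecules at ωB97M-V/def2-TZVP//B3LYP-D3(BJ)/def2-SVP in the gas phase. The treatment of low modes after Grimme places each vibration's entropy between that of a harmonic oscillator and that of a free rotor, closer to the rotor the softer the vibration, and leaves zero-point energy and enthalpy harmonic. With that treatment you get a barrier that comes to 24.2 kcal/mol in free energy (low modes after Grimme, 1 atm) above the separated molecules at ωB97M-V/def2-TZVP//B3LYP-D3(BJ)/def2-SVP in the gas phase. Now change the standard state: the harmonic treatment gives a barrier that comes to 21.0 kcal/mol in free energy (harmonic, 1 M) above the separated molecules at ωB97M-V/def2-TZVP//B3LYP-D3(BJ)/def2-SVP in the gas phase. The Grimme treatment gives a barrier that comes to 22.3 kcal/mol in free energy (low modes after Grimme, 1 M) above the separated molecules at ωB97M-V/def2-TZVP//B3LYP-D3(BJ)/def2-SVP in the gas phase.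

Up to now you have counted from the separated molecules. How far apart do the two zeros lie? Counted from the complex of the two partners the barrier in electronic energy at B3LYP-D3(BJ)/def2-SVP in the gas phase is 8.6 kcal/mol higher than counted from the separated molecules. One caution: in a basis of this size each partner borrows the other's basis functions once the two are close, which lowers the complex and the transition state by a few kcal/mol against the separated molecules (basis-set superposition). Now the zero moves to the complex of the two partners. Electronic energy there gives a barrier that comes to 18.5 kcal/mol in electronic energy above the complex of the two partners at ωB97M-V/def2-TZVP//B3LYP-D3(BJ)/def2-SVP in the gas phase. The free-energy counterpart is a barrier that comes to 20.0 kcal/mol in free energy (harmonic, 1 M) above the complex of the two partners at ωB97M-V/def2-TZVP//B3LYP-D3(BJ)/def2-SVP in the gas phase.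

Where does the step lead? The path ends with a reaction energy that comes to -84.9 kcal/mol in electronic energy between the minima at the two ends of the path at ωB97M-V/def2-TZVP//B3LYP-D3(BJ)/def2-SVP in the gas phase. The geometry method has a reaction energy that comes to -76.8 kcal/mol in electronic energy between the minima at the two ends of the path at B3LYP-D3(BJ)/def2-SVP in the gas phase. The two sides show a reaction energy that comes to -92.5 kcal/mol in electronic energy between the separate, relaxed molecules of the two sides at ωB97M-V/def2-TZVP//B3LYP-D3(BJ)/def2-SVP in the gas phase. The blind forecast of -68.0 kcal/mol for the reaction energy in electronic energy between the separate, relaxed molecules of the two sides at ωB97M-V/def2-TZVP//B3LYP-D3(BJ)/def2-SVP in the gas phase proved 24.5 kcal/mol too high.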